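Let us start with what the forecaster could see. It had the structures, the two bonds that change, the level and the medium, and it had no number from the calculation. Here is the step as drawn: `COc1ccc2c(c1)[C@@](O)(C[N:4](CCC[CH2:3][Br:1])CC1CCN(C(=O)Cn3c(=O)sc4ccc(Cl)cc43)CC1)CCC2>>COc1ccc2c(c1)[C@@](O)(C[N+:4]1(CC3CCN(C(=O)Cn4c(=O)sc5ccc(Cl)cc54)CC3)CCC[CH2:3]1)CCC2.[Br-:1]`. As drawn, the step is a displacement of bromide by an amine of the same chain, which closes a ring.

You can read the basics off the drawing yourself. In the reactant N4 carries three carbon groups, and Br1 sits on C3 at the far end of a four-carbon chain. N4-C3 forms and C3-Br1 breaks. The product has a five-membered ring holding a positively charged nitrogen, and bromide stands apart from it.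

What would you bet on from that? The forecaster reasoned that a neutral molecule becomes a separated cation and anion, and that nothing pays for that charge in the gas phase. It thought this should give a strongly polar transition state, with much negative charge on the departing bromine. The forecaster argued that several features should lower the cost. No entropy of association would be lost, apart from a few frozen rotors in the butyl chain. Bromide should be a good leaving group, and the trialkyl nitrogen should be a good nucleophile. The hydroxyl group might reach the developing bromide and stabilise it.

What would push the other way? A short tether should keep nitrogen, carbon and bromine from a collinear arrangement. The branched substituents on nitrogen should add to the cost. A contact from the hydroxyl group to the nitrogen lone pair might also have to be given up. The forecaster concluded that the free energy barrier would stay short of the cost of full ion separation. It expected C3-Br1 to be stretched beyond its normal length, in a late and ion-pair-like transition state. It expected N4-C3 to be substantially formed, but clearly longer than a finished ammonium bond.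

Now to the calculation. The neural network potential OrbMol v2 provided both geometries and energies. For everything below, gas-phase free energy (1 atm, 298 K, low modes treated after Grimme) is meant, counted from the reactant-side minimum.

How high is the climb? This step faces a barrier that comes to 27.3 kcal/mol. The blind guess of 25.0 kcal/mol for the barrier was 2.3 kcal/mol too low. Across the whole step the computation shows a reaction energy of 0.9 kcal/mol from start to end of the path, with the products together as an ion pair. The path was followed from a single starting conformer.

Turn now to the two changing bonds. Wiberg bond orders were taken from GFN2-xTB. The transition state has an N4-C3 bond order of 0.31 in the transition structure, beside a C3-Br1 bond order of 0.57. By these bond orders, the transition state lies earlier than the late one the forecaster expected.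

And the lengths? Take the leaving bromine. The reactant has C3-Br1 of length 1.95 Å at the path's reactant end, and the saddle point has C3-Br1 of length 2.47 Å at the saddle. The forecast of 2.55 Å for C3-Br1 ended up 0.08 Å too long. Concerning the incoming nitrogen, the product has N4-C3 at 1.51 Å at the end of the path, and the saddle point has an N4-C3 separation of 2.05 Å in the transition state. The forecast of 2.05 Å for N4-C3 proved right to the printed digit. The potential approximates ωB97M-V/def2-TZVPD. The uphill reaction energy belongs to the gas phase. A polar solvent stabilises the ammonium and bromide ions, and there such a ring closure runs downhill.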